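How high is the barrier of this step, and what does that one number mean?

Start with the drawing: `F/[C:4]([CH:3]=[CH2:8])=[CH:1]\COC/[CH:7]=[CH:5]/Cl>>F[C:4]1=[CH:3][CH2:8][C@H:5](Cl)[C@H:7]2COC[C@H:1]12`. Fluorine sits on C4, which is bonded directly to the reacting carbon C1. Chlorine sits on C5, itself a reacting carbon. C8 is a methylene end with no group on it. C1 and C7 are linked by a tether of a methylene group, an oxygen atom and a second methylene group.

The step drawn here, read from left to right, is an intramolecular Diels-Alder reaction.

Two bonds form, C8-C5 and C1-C7. C3-C4 rises to a double bond, while C8-C3, C4-C1 and C5-C7 each drop to a single bond. The product as drawn holds a six-membered ring of carbon atoms fused to a five-membered ring that contains the oxygen.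

Three questions are open. How high does the saddle point lie? From which starting point is that height counted? How far does the number move when the level of theory or the medium changes?

The saddle point in the calculation is trans at the ring fusion. Energies are given in electronic energy at ωB97M-V/def2-TZVP//B3LYP-D3(BJ)/def2-SVP in the gas phase and a barrier is counted from the reactant at its lowest located minimum, unless something else is named. On that footing, this step has a barrier that comes to 31.4 kcal/mol in electronic energy above the reactant at its lowest located minimum at ωB97M-V/def2-TZVP//B3LYP-D3(BJ)/def2-SVP in the gas phase.

The minimum at the reactant end of the path is a starting point of its own. Counted from there, the same saddle point has a barrier that comes to 27.4 kcal/mol in electronic energy above the minimum at the reactant end of the path at ωB97M-V/def2-TZVP//B3LYP-D3(BJ)/def2-SVP in the gas phase.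

Now keep every geometry and change the method used for the energy. On the geometries optimised at B3LYP-D3(BJ)/def2-SVP, the saddle point's and those of the minima on both sides, the barrier in electronic energy above the reactant at its lowest located minimum in the gas phase comes to 26.8 kcal/mol at B3LYP-D3(BJ)/def2-SVP, 28.8 kcal/mol at B3LYP-D3(BJ)/def2-TZVP, 24.8 kcal/mol at PBE0-D3(BJ)/def2-SVP and 31.4 kcal/mol at ωB97M-V/def2-TZVP. Two of these values can also be read as shifts from the level of the geometries. Set against B3LYP-D3(BJ)/def2-SVP, B3LYP-D3(BJ)/def2-TZVP//B3LYP-D3(BJ)/def2-SVP raises the barrier, counted from the reactant at its lowest located minimum, by 2.0 kcal/mol; both barriers are in electronic energy in the gas phase. In the same way, set against B3LYP-D3(BJ)/def2-SVP, PBE0-D3(BJ)/def2-SVP//B3LYP-D3(BJ)/def2-SVP lowers the barrier, counted from the reactant at its lowest located minimum, by 2.0 kcal/mol; both barriers are in electronic energy in the gas phase.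

The medium is the last thing to vary, and the calculation holds four continuum treatments of it. Start with one solvent: at B3LYP-D3(BJ)/def2-SVP, in electronic energy, a conductor-like polarizable continuum model of acetonitrile in place of the gas phase moves the barrier, counted from the reactant at its lowest located minimum, by 1.0 kcal/mol: the two values count as about the same. Beside it stands the second model of that solvent: at B3LYP-D3(BJ)/def2-SVP, in electronic energy, the SMD (solvation model based on density) continuum model of acetonitrile in place of the gas phase lowers the barrier, counted from the reactant at its lowest located minimum, by 1.2 kcal/mol. Then comes the other solvent: at B3LYP-D3(BJ)/def2-SVP, in electronic energy, a conductor-like polarizable continuum model of toluene in place of the gas phase moves the barrier, counted from the reactant at its lowest located minimum, by 0.5 kcal/mol: the two values count as about the same. Its second model completes the set: at B3LYP-D3(BJ)/def2-SVP, in electronic energy, the SMD (solvation model based on density) continuum model of toluene in place of the gas phase moves the barrier, counted from the reactant at its lowest located minimum, by 0.4 kcal/mol: the two values count as about the same.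

Where does the step lead? The path ends at the fused product `FC1=CC[C@H](Cl)[C@H]2COC[C@H]12`. The step has a reaction energy of -37.9 kcal/mol in electronic energy between the minima at the two ends of the path at B3LYP-D3(BJ)/def2-SVP in the gas phase. It also has a reaction energy of -41.9 kcal/mol in electronic energy between the minima at the two ends of the path at ωB97M-V/def2-TZVP//B3LYP-D3(BJ)/def2-SVP in the gas phase.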